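A: How far do the barriers for this step differ from one level of theory to another?

B: Let us begin with the drawn reaction, `C[C:8](=O)[C:5]1(C)C[C:2](C)=[N:7][O:3]1>>C[C:8](=O)[C@:2]1(C)C[C-:5](C)[O+:3]=[N:7]1`. On the left, C5 carries a methyl group and an acetyl group, attached through its carbonyl carbon C8, and C5 is bonded to the ring oxygen O3. C2 carries the other ring methyl group and is double-bonded to N7. On the right, the acetyl group stands on C2, next to the methyl group there, while C5 keeps its methyl group and bears a formal negative charge. O3 bears a formal positive charge and is double-bonded to N7. Both drawn molecules contain a five-membered ring.

Reading from left to right, the C8-C2 bond forms and the C5-C8 bond breaks in the same step, and C2-N7 drops to a single bond. The saddle point and the minima on both sides were optimised at B3LYP-D3(BJ)/def2-SVP, and each other level here is a single point on those structures. How high is the saddle point? How large is the reaction energy? What do the other levels give for both?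

Barriers are counted from the minimum at the reactant end of the path; unless something else is named they are given in electronic energy, in the gas phase, at B3LYP-D3(BJ)/def2-SVP. For this acetyl shift the calculation finds a 58.9 kcal/mol barrier in electronic energy above the minimum at the reactant end of the path at B3LYP-D3(BJ)/def2-SVP in the gas phase. The step as a whole comes with a reaction energy of 43.0 kcal/mol in electronic energy between the minima at the two ends of the path at B3LYP-D3(BJ)/def2-SVP in the gas phase.

Now take B3LYP/def2-SVP, which keeps the basis set and leaves the dispersion term out. The saddle point now stands at a 59.6 kcal/mol barrier in electronic energy above the minimum at the reactant end of the path at B3LYP/def2-SVP//B3LYP-D3(BJ)/def2-SVP in the gas phase. For the whole step, this single point has a reaction energy of 43.1 kcal/mol in electronic energy between the minima at the two ends of the path at B3LYP/def2-SVP//B3LYP-D3(BJ)/def2-SVP in the gas phase. What does the dispersion term do to the barrier? At B3LYP-D3(BJ)/def2-SVP, in electronic energy, the D3(BJ) dispersion term moves the barrier, counted from the minimum at the reactant end of the path, by 0.7 kcal/mol, which counts as about the same.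

One further level remains, again on the structures we started from. The single point there yields a 64.5 kcal/mol barrier in electronic energy above the minimum at the reactant end of the path at M06-2X/def2-TZVP//B3LYP-D3(BJ)/def2-SVP in the gas phase. Across the whole step it yields a reaction energy of 47.9 kcal/mol in electronic energy between the minima at the two ends of the path at M06-2X/def2-TZVP//B3LYP-D3(BJ)/def2-SVP in the gas phase. How large is the shift in the barrier? Going from B3LYP-D3(BJ)/def2-SVP to M06-2X/def2-TZVP//B3LYP-D3(BJ)/def2-SVP, in electronic energy in the gas phase, raises the barrier, counted from the minimum at the reactant end of the path, by 5.6 kcal/mol.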